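How high is the barrier for opening this ring, and how much does that number depend on the level of theory?

Let us begin with the drawing and see which groups stand where: `C[C:5]1(C)[CH:2]=[C:1](Cl)[CH:9]=[CH:6][S:8]1>>C[C:5](C)=[CH:2]/[C:1](Cl)=[CH:9]\[CH:6]=[S:8]`. On the left the ring has six atoms. S8 is bonded to C5, which carries two methyl groups, and C5 is also bonded to C2. The chlorine stands on C1, between C2 and C9, and C6 links C9 back to S8.

Now compare the two sides. S8-C5 breaks, and the ring is gone. S8-C6 rises to a double bond, C5-C2 rises to a double bond, and C1-C9 rises to a double bond. C2-C1 drops to a single bond, and C9-C6 drops to a single bond. The chlorine stays on C1, and both methyl groups stay on C5.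

The step drawn here, read from left to right, is a six-electron ring opening of a 2H-thiopyran, in which the bond from sulfur to the saturated ring carbon breaks, to an open-chain thiocarbonyl compound with a cis middle double bond.

The saddle point and the minima on both sides were optimised at B3LYP-D3(BJ)/def2-SVP, and every other level below is a single point on those structures. So what do we want to know? How high is the saddle point? What reaction energy belongs to the step? And how far do those two numbers differ from one level to another?

Unless something else is named, an energy here is an electronic energy at B3LYP-D3(BJ)/def2-SVP in the gas phase and a barrier is counted from the reactant at its lowest located minimum. For the ring opening, the calculation finds a barrier of 20.7 kcal/mol at B3LYP-D3(BJ)/def2-SVP in the gas phase, in electronic energy, above the reactant at its lowest located minimum. With it comes a 12.9 kcal/mol reaction energy at B3LYP-D3(BJ)/def2-SVP in the gas phase, in electronic energy, between the reactant and the product, each at its lowest located minimum.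

Now remove the dispersion term from that level. The climb then comes out as a barrier of 20.6 kcal/mol at B3LYP/def2-SVP//B3LYP-D3(BJ)/def2-SVP in the gas phase, in electronic energy, above the reactant at its lowest located minimum. The two ends of the step are separated by a 10.2 kcal/mol reaction energy at B3LYP/def2-SVP//B3LYP-D3(BJ)/def2-SVP in the gas phase, in electronic energy, between the reactant and the product, each at its lowest located minimum. At B3LYP-D3(BJ)/def2-SVP, in electronic energy, the D3(BJ) dispersion term moves the barrier, counted from the reactant at its lowest located minimum, by 0.1 kcal/mol: the two values count as about the same.

Two levels that share one basis set come next, and we start with M06-2X/6-311+G(d,p). The same structures yield a barrier of 26.8 kcal/mol at M06-2X/6-311+G(d,p)//B3LYP-D3(BJ)/def2-SVP in the gas phase, in electronic energy, above the reactant at its lowest located minimum. Beside it stands a 15.2 kcal/mol reaction energy at M06-2X/6-311+G(d,p)//B3LYP-D3(BJ)/def2-SVP in the gas phase, in electronic energy, between the reactant and the product, each at its lowest located minimum. Put against the geometry's own level, from B3LYP-D3(BJ)/def2-SVP to M06-2X/6-311+G(d,p)//B3LYP-D3(BJ)/def2-SVP the barrier, counted from the reactant at its lowest located minimum, rises by 6.1 kcal/mol; both barriers are in electronic energy in the gas phase.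

The partner on that basis set is ωB97X-D/6-311+G(d,p). Here the ring opening has a barrier of 26.6 kcal/mol at ωB97X-D/6-311+G(d,p)//B3LYP-D3(BJ)/def2-SVP in the gas phase, in electronic energy, above the reactant at its lowest located minimum. The step also has a 14.1 kcal/mol reaction energy at ωB97X-D/6-311+G(d,p)//B3LYP-D3(BJ)/def2-SVP in the gas phase, in electronic energy, between the reactant and the product, each at its lowest located minimum. Against the starting level, from B3LYP-D3(BJ)/def2-SVP to ωB97X-D/6-311+G(d,p)//B3LYP-D3(BJ)/def2-SVP the barrier, counted from the reactant at its lowest located minimum, rises by 5.9 kcal/mol; both barriers are in electronic energy in the gas phase.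

Two levels remain, both on a second basis set, beginning with PBE0-D3(BJ)/def2-TZVP. On the same saddle point we get a barrier of 25.7 kcal/mol at PBE0-D3(BJ)/def2-TZVP//B3LYP-D3(BJ)/def2-SVP in the gas phase, in electronic energy, above the reactant at its lowest located minimum. The ends of the step differ by a 17.1 kcal/mol reaction energy at PBE0-D3(BJ)/def2-TZVP//B3LYP-D3(BJ)/def2-SVP in the gas phase, in electronic energy, between the reactant and the product, each at its lowest located minimum. Measured from the starting level, from B3LYP-D3(BJ)/def2-SVP to PBE0-D3(BJ)/def2-TZVP//B3LYP-D3(BJ)/def2-SVP the barrier, counted from the reactant at its lowest located minimum, rises by 5.0 kcal/mol; both barriers are in electronic energy in the gas phase.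

That leaves ωB97M-V/def2-TZVP. For the ring opening it yields a barrier of 29.3 kcal/mol at ωB97M-V/def2-TZVP//B3LYP-D3(BJ)/def2-SVP in the gas phase, in electronic energy, above the reactant at its lowest located minimum. Alongside stands a 17.5 kcal/mol reaction energy at ωB97M-V/def2-TZVP//B3LYP-D3(BJ)/def2-SVP in the gas phase, in electronic energy, between the reactant and the product, each at its lowest located minimum. Measured the same way, from B3LYP-D3(BJ)/def2-SVP to ωB97M-V/def2-TZVP//B3LYP-D3(BJ)/def2-SVP the barrier, counted from the reactant at its lowest located minimum, rises by 8.6 kcal/mol; both barriers are in electronic energy in the gas phase.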